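`[Cl:7][C:6][Cl:5].CC(C)(c1cccc(C#N)c1)[C:4]#[CH:1]>>CC(C)(c1cccc(C#N)c1)[C:4]1=[CH:1][C:6]1([Cl:7])[Cl:5]`

`[Cl:7][C:6][Cl:5].COC(=O)OC(C)(C)[C:4]#[CH:1]>>COC(=O)OC(C)(C)[C:4]1=[CH:1][C:6]1([Cl:7])[Cl:5]`

One class holds both reactions shown: taken from left to right as drawn, either one is an addition of a singlet carbene to an alkyne (a cyclopropene forms).

The single change between the two structures: the 3-cyanophenyl member carries a 3-cyanophenyl ring where the methoxycarbonyloxy member carries a methoxycarbonyloxy group. In the 3-cyanophenyl member a ring carbon makes the link to the rest of the alkyne, and the cyano group stands meta to that link. In the methoxycarbonyloxy member an oxygen makes the link, and that oxygen is bonded to the carbonyl carbon of the group.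

Note for later: the left-hand side of each member is two separate molecules. One is dichlorocarbene, where C6 holds Cl5 and Cl7 and has no other bond. The other is a terminal alkyne, with the hydrogen on C1 and a carbon bearing two methyl groups and the changed group on C4.

The right-hand side of each member is a single molecule, a cyclopropene with a three-membered ring. Its ring atoms are C1, C4 and C6. Two bonds are new, C6-C1 and C6-C4, and both are the same in the two members. C1-C4 is a triple bond on the left-hand side and a double bond on the right-hand side, which makes one of its three bonds the one that is gone.

Where the group sits, on both sides: on the carbon with the two methyl groups, and that carbon is bonded to C4. The group is therefore on no atom whose bonds change, and its linking atom is one atom removed from C4.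

The reaction energies compared come from the single level B3LYP-D3(BJ)/def2-SVP, for the gas phase; lower means more negative or less positive, and a lower member is named only where the two differ by more than 1.0 kcal/mol; for both members the reaction energy is taken between the separate, relaxed molecules of the two sides, right-hand side less left-hand side; the four numbers rest on the structures optimised at B3LYP-D3(BJ)/def2-SVP, on which the harmonic frequencies are computed at the same level; free energy is meant at 298.15 K, with each molecule as an ideal gas at 1 atm; where two molecules become one, the free motion of two is traded for vibration in one, and the entropy so lost puts the reaction energy in free energy above the electronic one.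

The reaction energies in electronic energy are -74.0 kcal/mol (the 3-cyanophenyl member) and -75.6 kcal/mol (the methoxycarbonyloxy member): a difference of 1.6 kcal/mol, and the methoxycarbonyloxy member lies lower.

The 3-cyanophenyl member has a reaction energy of -57.9 kcal/mol in free energy, the methoxycarbonyloxy member one of -59.3 kcal/mol: the methoxycarbonyloxy member is lower in reaction energy by 1.4 kcal/mol.

The difference, the methoxycarbonyloxy member's reaction energy less the 3-cyanophenyl member's, is itself a reaction energy: that of a formal exchange, the methoxycarbonyloxy member's reaction run forwards and the 3-cyanophenyl member's run backwards.

The shifts from electronic energy to free energy are +16.1 kcal/mol (the 3-cyanophenyl member) and +16.3 kcal/mol (the methoxycarbonyloxy member); the difference reads -1.6 kcal/mol in electronic energy and -1.4 kcal/mol in free energy and so changes by 0.2 kcal/mol.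

In this class, where 249 pairs of 147 reactions are counted, one reaction energy shifts by 15.8 kcal/mol and a pair's difference by 0.4 kcal/mol (median sizes); in eight pairs out of ten the difference changes by 0.8 kcal/mol at most; a lower member can be named in electronic energy in 101 pairs: in free energy the same member is lower in 63, the other in none, and the call is too close in 38; this pair is one of the pairs counted for the class.

If a further pair from the class is to be judged, estimate the difference in free energy by the one in electronic energy; eight times out of ten the two lie within 0.8 kcal/mol; the lower member stays the lower in 63 of 101 pairs that can be ranked; one reaction energy alone shifts by 15.8 kcal/mol in the median, at least double the 0.4 kcal/mol of a difference; whether the harmonic treatment is right in itself, these counts do not say.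

This pair's own difference changes by 0.2 kcal/mol between the two settings, within the rule's 0.8 kcal/mol; and the methoxycarbonyloxy member keeps the lower reaction energy from electronic energy to free energy.

How often such an estimate holds was counted on some computed cases of the class; for further cases it may hold less often.

On the same geometries the more reliable ωB97M-V/def2-TZVP gives electronic reaction energies of -67.8 kcal/mol for the 3-cyanophenyl member and -69.2 kcal/mol for the methoxycarbonyloxy member.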